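Faced with `CS(=O)(=O)[N:9]=[N+:5]=[N-:1].OC[C:8]#[CH:4]>>CS(=O)(=O)[n:9]1[n:5][n:1][c:8](CO)[cH:4]1`, the forecaster pictured a single transition state with N1-C8 and N9-C4 both partly formed. The step drawn here, read from left to right, is a 1,3-dipolar cycloaddition of an azide to an alkyne. Partner A is `CS(=O)(=O)[N:9]=[N+:5]=[N-:1]`, which bears N1, N5 and N9, and partner B is `[CH:4]#[C:8]CO`, which bears C4 and C8.

In the drawn product N9 bears the methanesulfonyl group, C8 bears the hydroxymethyl group and C4 keeps its hydrogen. The ring of the product has five members, three nitrogens and two carbons. The three nitrogens of partner A stay linked in a row, N9 to N5 to N1, and the triple bond of partner B ends up inside the ring. Two new bonds form, N9-C4 and N1-C8.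

The forecaster argued that the methanesulfonyl group should draw electron density out of partner A and make it a better match for partner B. The barrier should therefore lie somewhat below that of a simple alkyl azide with a plain terminal alkyne. A count from a weakly bound complex should add a little to it. The hydroxymethyl group was expected to polarize the alkyne slightly, so that C8 would be the more electrophilic end and C4 the more nucleophilic end. The forecaster mistook N1 for the nucleophilic end, which in an azide is the substituted nitrogen (here N9), and on that view expected N9 to be the less reactive nitrogen. The forecaster concluded that N1-C8 should be the shorter of the two forming bonds at the transition state. The forecaster pictured both forming bonds still long and concluded that the transition state would be central.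

The optimised saddle point has N9-C4 at 2.18 Å at the transition state. The forecast of 2.31 Å for N9-C4 came out 0.13 Å too long, which counts as a hit. On the other forming bond it has N1-C8 at 2.21 Å. The forecast of 2.17 Å for N1-C8 came out 0.04 Å too short, which counts as a hit. The closed ring at the other end of the path has N9-C4 at 1.37 Å at the product end of the path and N1-C8 at 1.37 Å.

How far have the two bonds come? By bond order is meant the Wiberg bond order in the IAO basis, by charge the IAO charge, at B3LYP-D3(BJ)/def2-SVP. The saddle point carries N9-C4 with a bond order of 0.28 at the transition state and N1-C8 with a bond order of 0.29. The two forming bonds have made 22% of their change in bond order on average. The blind forecast that the transition state would be central does not hold: this is an early transition state. The bonds of the two partners that were there from the start stand at N5-N1 with a bond order of 2.15 at the transition state and C4-C8 with a bond order of 2.53. The path has a single stage, and along the path N1-C8 and N9-C4 change together.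

What does this geometry cost? Unless something else is named, an energy here is an electronic energy at B3LYP-D3(BJ)/def2-TZVP on geometries from B3LYP-D3(BJ)/def2-SVP in the gas phase and a barrier is counted from the complex of the two partners. The step as a whole comes with a -55.3 kcal/mol reaction energy between the minima at the two ends of the path, in electronic energy at B3LYP-D3(BJ)/def2-TZVP//B3LYP-D3(BJ)/def2-SVP in the gas phase. Each partner has to take up its saddle-point shape before the two can bond. The electronic distortion energy of partner B at B3LYP-D3(BJ)/def2-SVP in the gas phase, 7.1 kcal/mol, is smaller than that of partner A, 22.5 kcal/mol. Once the distorted partners meet, the 22.5 kcal/mol of electronic energy to distort partner A, the 7.1 kcal/mol of electronic energy to distort partner B and the electronic interaction energy of -17.5 kcal/mol between them add up to the barrier of 12.1 kcal/mol in electronic energy above the separated molecules at B3LYP-D3(BJ)/def2-SVP in the gas phase. The other starting point gives a 20.8 kcal/mol barrier above the complex of the two partners, in electronic energy at B3LYP-D3(BJ)/def2-SVP in the gas phase. The depth of the complex is no sharp number here: in a double-zeta basis close partners borrow each other's basis functions, and that lowers both the complex and the transition state by a few kcal/mol against the separated molecules. Two models of a surrounding medium test the count from the separated molecules. At B3LYP-D3(BJ)/def2-SVP, in electronic energy, the SMD (solvation model based on density) continuum model of acetonitrile in place of the gas phase raises the barrier, counted from the separated molecules, by 2.1 kcal/mol. At B3LYP-D3(BJ)/def2-SVP, in electronic energy, the SMD (solvation model based on density) continuum model of toluene in place of the gas phase moves the barrier, counted from the separated molecules, by 0.3 kcal/mol: the two values count as about the same.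

One more count from the complex of the two partners remains. The calculation gives a 21.7 kcal/mol barrier above the complex of the two partners, in electronic energy at B3LYP-D3(BJ)/def2-TZVP//B3LYP-D3(BJ)/def2-SVP in the gas phase. The blind forecast of 18.5 kcal/mol for the barrier in electronic energy above the complex of the two partners at B3LYP-D3(BJ)/def2-TZVP//B3LYP-D3(BJ)/def2-SVP in the gas phase came out 3.2 kcal/mol too low.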